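Which ring of atoms carries the changing bonds? Take the step as drawn, `N#C/[CH:6]=[CH:4]/[CH:1]=[CH2:5].CCOC(=O)[C:9]#[C:2]C(F)(F)F>>CCOC(=O)[C:9]1=[C:2](C(F)(F)F)[CH2:5][CH:1]=[CH:4][C@H:6]1C#N`: at the saddle point the reacting atoms form a ring of six atoms, running C5, C1, C4, C6, C9, C2.

What has to change around that ring? Two bonds form, C5-C2 and C6-C9. C5 is the methylene end of the open chain and C6 is the carbon that bears the cyano group; on the other partner, C2 bears the trifluoromethyl group and C9 the ester group. C1-C4 rises to a double bond, while C5-C1 and C4-C6 each drop to a single bond. C2-C9 is drawn as a triple bond on the left and as a double bond on the right.

The step drawn here, read from left to right, is a Diels-Alder reaction with an alkyne as the dienophile. Turning an acyl group about its bond to the alkyne carbon can give more than one saddle point, and only one of them is given here, so its barrier is not shown to be the lowest; in a check of twelve reactions of ester and ketone alkynes (b3lyp-d3bj with def2-svp, three starts each, one group turned) two or three were found, the next about as high as the lowest on ten.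

What has to be known about any barrier for this step? Its level, to begin with. The saddle point and the minima on both sides were optimised at B3LYP-D3(BJ)/def2-SVP in the gas phase, and every other level here is a single point on those geometries. Two questions stay open. How high is this saddle point? And how far does that number differ from level to level? What follows is electronic energy at B3LYP-D3(BJ)/def2-SVP in the gas phase, with each barrier counted from the separated molecules, wherever nothing else is named.

What does leaving the geometry's own level do to the barrier? Take the three other levels in the order of their names, one functional and then one basis set at a time. The first carries the same basis set: with B3LYP-D3(BJ)/def2-SVP as the reference, B3LYP/def2-SVP//B3LYP-D3(BJ)/def2-SVP gives a barrier, counted from the separated molecules, that is 11.1 kcal/mol higher, in electronic energy in the gas phase. The second has another functional on that same basis set: with B3LYP-D3(BJ)/def2-SVP as the reference, ωB97X-D/def2-SVP//B3LYP-D3(BJ)/def2-SVP gives a barrier, counted from the separated molecules, that is 4.7 kcal/mol higher, in electronic energy in the gas phase. The third pairs that functional with another basis set: with B3LYP-D3(BJ)/def2-SVP as the reference, ωB97X-D/def2-TZVP//B3LYP-D3(BJ)/def2-SVP gives a barrier, counted from the separated molecules, that is 8.3 kcal/mol higher, in electronic energy in the gas phase.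

With the shifts known, how high is the saddle point at each level? The reference carries a barrier that comes to 7.8 kcal/mol above the separated molecules, in electronic energy at B3LYP-D3(BJ)/def2-SVP in the gas phase. The first single point returns a barrier that comes to 18.9 kcal/mol above the separated molecules, in electronic energy at B3LYP/def2-SVP//B3LYP-D3(BJ)/def2-SVP in the gas phase. The second brings a barrier that comes to 12.5 kcal/mol above the separated molecules, in electronic energy at ωB97X-D/def2-SVP//B3LYP-D3(BJ)/def2-SVP in the gas phase. The third brings a barrier that comes to 16.1 kcal/mol above the separated molecules, in electronic energy at ωB97X-D/def2-TZVP//B3LYP-D3(BJ)/def2-SVP in the gas phase.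

One question remains: what lies between the two sides of the step? The reference carries a -66.8 kcal/mol reaction energy between the separate, relaxed molecules of the two sides, in electronic energy at B3LYP-D3(BJ)/def2-SVP in the gas phase. The first single point returns a -55.7 kcal/mol reaction energy between the separate, relaxed molecules of the two sides, in electronic energy at B3LYP/def2-SVP//B3LYP-D3(BJ)/def2-SVP in the gas phase. The second brings a -73.9 kcal/mol reaction energy between the separate, relaxed molecules of the two sides, in electronic energy at ωB97X-D/def2-SVP//B3LYP-D3(BJ)/def2-SVP in the gas phase. The third brings a -64.4 kcal/mol reaction energy between the separate, relaxed molecules of the two sides, in electronic energy at ωB97X-D/def2-TZVP//B3LYP-D3(BJ)/def2-SVP in the gas phase.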